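In `C[S@:8]([CH2:1][C:3](c1ccoc1)=[CH2:2])=[O:6]`, sulfur S8 carries a methyl group and oxygen O6, and the methylene carbon C1 links it to C3; C3 bears the furan ring and a double bond to the terminal carbon C2. The step as drawn is `C[S@:8]([CH2:1][C:3](c1ccoc1)=[CH2:2])=[O:6]>>C[S:8][O:6][CH2:2][C:3](c1ccoc1)=[CH2:1]`. As drawn, from left to right, this step is a [2,3]-sigmatropic rearrangement of an allylic sulfoxide or selenoxide (the Mislow-Evans type). In the drawing, C2-O6 forms and C1-S8 breaks, while C2-C3 drops to a single bond and C3-C1 rises to a double bond. S8-O6 also drops to a single bond. At the transition state the reacting atoms form a ring of five atoms.

The forecaster reasoned that the furan ring on C3 would give little help or hindrance. The forecaster expected a barrier within reach of mild warming. The forecaster argued that the sulfur-oxygen bond of the sulfoxide was worth more than the product gained. It concluded that the product should lie uphill of the reactant.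

From here on, unless the sentence names something else, read every energy as electronic energy at ωB97M-V/def2-TZVP on geometries from B3LYP-D3(BJ)/def2-SVP in the gas phase and every barrier as measured from the reactant at its lowest located minimum. The calculation gives the step a barrier of 26.6 kcal/mol in electronic energy above the reactant at its lowest located minimum at ωB97M-V/def2-TZVP//B3LYP-D3(BJ)/def2-SVP in the gas phase. The blind forecast of 22.0 kcal/mol for the barrier in electronic energy above the reactant at its lowest located minimum at ωB97M-V/def2-TZVP//B3LYP-D3(BJ)/def2-SVP in the gas phase proved 4.6 kcal/mol too low.

This is one number for the saddle point, and the kind of energy can be varied. Next in line comes a barrier of 25.7 kcal/mol in electronic energy with zero-point energy above the reactant at its lowest located minimum at ωB97M-V/def2-TZVP//B3LYP-D3(BJ)/def2-SVP in the gas phase. At B3LYP-D3(BJ)/def2-SVP in the gas phase, electronic energy with zero-point energy in place of electronic energy moves the barrier, counted from the reactant at its lowest located minimum, by 0.9 kcal/mol: the two values count as about the same.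

The enthalpy of activation is the difference in heat content between the saddle point and the reactant, with vibrational, rotational and translational energy and the pressure-volume term included. For that quantity the saddle point stands at a barrier of 25.5 kcal/mol in enthalpy above the reactant at its lowest located minimum at ωB97M-V/def2-TZVP//B3LYP-D3(BJ)/def2-SVP in the gas phase. At B3LYP-D3(BJ)/def2-SVP in the gas phase, enthalpy in place of electronic energy lowers the barrier, counted from the reactant at its lowest located minimum, by 1.1 kcal/mol.

Free energy in its harmonic form gives a barrier of 26.2 kcal/mol in free energy (harmonic, 1 atm) above the reactant at its lowest located minimum at ωB97M-V/def2-TZVP//B3LYP-D3(BJ)/def2-SVP in the gas phase. The treatment of the low modes brings a barrier of 26.1 kcal/mol in free energy (low modes after Grimme, 1 atm) above the reactant at its lowest located minimum at ωB97M-V/def2-TZVP//B3LYP-D3(BJ)/def2-SVP in the gas phase. The standard state is the remaining choice. In the harmonic form it leaves a barrier of 26.2 kcal/mol in free energy (harmonic, 1 M) above the reactant at its lowest located minimum at ωB97M-V/def2-TZVP//B3LYP-D3(BJ)/def2-SVP in the gas phase. With the low modes treated as before, the entry is a barrier of 26.1 kcal/mol in free energy (low modes after Grimme, 1 M) above the reactant at its lowest located minimum at ωB97M-V/def2-TZVP//B3LYP-D3(BJ)/def2-SVP in the gas phase.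

Each barrier so far starts from the reactant at its lowest located minimum. The path of the step has a starting point of its own. Counted from there, the step has a barrier of 25.7 kcal/mol in electronic energy above the minimum at the reactant end of the path at ωB97M-V/def2-TZVP//B3LYP-D3(BJ)/def2-SVP in the gas phase.

The step leads to the product. It ends with a reaction energy that comes to -0.3 kcal/mol in electronic energy between the reactant and the product, each at its lowest located minimum at ωB97M-V/def2-TZVP//B3LYP-D3(BJ)/def2-SVP in the gas phase. The blind forecast of 7.0 kcal/mol for the reaction energy in electronic energy between the reactant and the product, each at its lowest located minimum at ωB97M-V/def2-TZVP//B3LYP-D3(BJ)/def2-SVP in the gas phase proved 7.3 kcal/mol too high. The path has a reaction energy that comes to -1.2 kcal/mol in electronic energy between the minima at the two ends of the path at ωB97M-V/def2-TZVP//B3LYP-D3(BJ)/def2-SVP in the gas phase. The geometry method has a reaction energy that comes to -12.3 kcal/mol in electronic energy between the minima at the two ends of the path at B3LYP-D3(BJ)/def2-SVP in the gas phase. By experiment, the equilibrium between an allylic sulfoxide and its sulfenate usually lies on the side of the sulfoxide.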